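The fluoro member is `[CH3:3][OH:7].FC[CH:6]=[O:1]>>[CH2:3]=[O:7].FC[CH2:6][OH:1]`, and the 2-furyl member is `[CH3:3][OH:7].c1coc(C[CH:6]=[O:1])c1>>[CH2:3]=[O:7].c1coc(C[CH2:6][OH:1])c1`. Taken from left to right as drawn, the one reaction is an uncatalysed transfer of two hydrogens from an alcohol to a carbonyl group and so is the other.

One group separates the two: the fluoro member carries a fluorine atom where the 2-furyl member carries a furan ring, bonded through the ring carbon next to the ring oxygen. The left-hand side of each member holds methanol and an aldehyde, with C3 and O7 in the methanol and C6 and O1 forming the aldehyde's carbonyl group. The right-hand side holds formaldehyde and the primary alcohol with the aldehyde's carbon skeleton. In both members the right-hand side has H3-C6 and H7-O1, both in the alcohol; gone are H3-C3 and O7-H7, both of methanol. C3-O7 rises to a double bond, and C6-O1 drops to a single bond. The changed group sits on none of these named atoms. It hangs on the methylene carbon next to C6, in the aldehyde on the left-hand side and in the alcohol on the right-hand side. That methylene carbon stands between the group and C6 on both sides, and the methanol and formaldehyde carry no part of the group.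

Only the medium changes; the reaction energies stay electronic and at B3LYP-D3(BJ)/def2-SVP; both reaction energies are defined alike: the difference between the separate, relaxed molecules of the two sides, with the left-hand side subtracted; two reaction energies within 1.0 kcal/mol of each other are too close to call; otherwise the more negative one is named as the lower; the structures of reactants and products were optimised once, in the gas phase, and both media use them. In the gas phase the reaction energy of the fluoro member is 0.1 kcal/mol and that of the 2-furyl member 2.2 kcal/mol; the fluoro member's reaction energy is the lower of the two, by 2.1 kcal/mol. Taken in a conductor-like polarizable continuum model of toluene, the reaction energy is 0.4 kcal/mol in the fluoro member's case and 2.9 kcal/mol in the 2-furyl member's; the difference comes to 2.5 kcal/mol, and the lower value belongs to the fluoro member. Subtracting the fluoro member's reaction energy from the 2-furyl member's gives the energy of a formal exchange: the 2-furyl member's reaction forwards, the fluoro member's backwards. Between the gas phase and the conductor-like model of toluene the shifts in reaction energy are +0.3 kcal/mol for the fluoro member, +0.7 kcal/mol for the 2-furyl member: the difference goes from +2.1 kcal/mol to +2.5 kcal/mol, a change of 0.4 kcal/mol. From 215 reactions of this class 242 pairs were formed and counted: a pair's difference changes by a median of 0.3 kcal/mol, against 0.5 kcal/mol for a reaction energy alone, both as sizes; in eight pairs out of ten the change is 0.6 kcal/mol or less; a lower member can be named in the gas phase in 153 pairs: in the conductor-like model of toluene the same member is lower in 146, the other in none, and the call is too close in 7; this pair was itself counted. If the pair is a new one of this class, estimate the difference in the conductor-like model of toluene by the one in the gas phase; eight times out of ten the two lie within 0.6 kcal/mol; in 146 of the 153 ranked pairs the lower member stays the same; one reaction energy alone shifts by 0.5 kcal/mol in the median, more than the 0.3 kcal/mol of a difference but short of double; what is measured is the change of medium, not the error of the continuum model. The rule, applied to this pair, misses by 0.4 kcal/mol, within the 0.6 kcal/mol allowed; and the fluoro member keeps the lower reaction energy from the gas phase to the conductor-like model of toluene.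

How often such an estimate holds was counted on some computed cases of the class; for further cases it may hold less often.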